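How high is the barrier when this open chain closes to a four-membered ring, and how far does that figure carry to a further step of its kind?

Take the ring of atoms in which the bonds change: at the saddle point of `C/[CH:7]=[CH:4]\[CH:6]=[CH:3]/O>>C[CH:7]1[CH:3](O)[CH:6]=[CH:4]1`, the four reacting atoms C3, C6, C4 and C7 form it.

The class of this step gathers steps that start from one molecule, drawn from a public data set and recomputed at one level, in each of which, as here, a carbon-carbon bond forms, a carbon-carbon single bond becomes a double bond and two carbon-carbon double bonds become single bonds. The sorting looks at the changing bonds and at which of them share an atom, at nothing beyond in the molecule; the members hold up to 10 non-hydrogen atoms.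

The reactant is a chain of five carbons with a hydroxyl group at one end. Read along it from that end. C3 bears the hydroxyl group and one hydrogen, and it is double-bonded to C6. C6 bears one hydrogen and is singly bonded to C4. C4 bears one hydrogen and is double-bonded to C7. C7 bears one hydrogen and the methyl group that ends the chain. C3 and C7 share no bond in the reactant.

In the step, C3-C7 forms. C3-C6 drops to a single bond, and so does C4-C7, while C6-C4 rises to a double bond. The product is a four-membered carbon ring with one double bond in it, and each of its ring carbons holds one hydrogen. C3 now bears the hydroxyl group as a ring atom, and C7 bears the methyl group.

In this class one molecule passes through the saddle point; its barriers here are measured from the minimum at the reactant end of the path, at B3LYP-D3(BJ)/def2-SVP, gas phase, on that level's own geometries and harmonic frequencies. At absolute zero the vibrations still hold energy, the zero-point energy; its change up to the saddle point corrects the electronic barrier. With zero-point energy the barrier of this step reads 57.3 kcal/mol, in electronic energy 58.7 kcal/mol: they differ by the correction, -1.4 kcal/mol. In the 344 steps counted for this class the median correction is -1.3 kcal/mol, four in five from -1.8 kcal/mol to -0.8 kcal/mol; this step's correction lies inside that range. Taking 1.3 kcal/mol off the electronic barrier of each of these steps gave the one with zero-point energy to within 0.5 kcal/mol in at least four cases in five: the margin to keep. Here: 57.4 kcal/mol with the median correction, 57.3 kcal/mol by the calculation: 0.1 kcal/mol apart, inside the margin.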